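`CO/[CH:4]=[CH:9]\[CH:7]=[CH2:3].FC(F)[CH:8]=[O:6]`

We look at the drawing before anything else. On the diene a methoxy group stands on C4, while C3 is a methylene end; C7 and C9 lie between them. The aldehyde carries a difluoromethyl group on its carbonyl carbon C8, and C8 is double-bonded to O6.

The reaction as drawn is `CO/[CH:4]=[CH:9]\[CH:7]=[CH2:3].FC(F)[CH:8]=[O:6]>>CO[C@@H:4]1[CH:9]=[CH:7][CH2:3][C@H:8](C(F)F)[O:6]1`. As drawn, from left to right, this step is a hetero-Diels-Alder reaction of a diene with a heterodienophile.

Two bonds form: C3-C8 and C4-O6. In the drawn product they close a six-membered ring, and C7-C9 rises to a double bond. C3-C7 and C9-C4 each drop to a single bond, as does C8-O6. At the saddle point the reacting atoms form a ring of six atoms, exo with the difluoromethyl group as reference group. The saddle point and the minima on both sides were optimised at B3LYP-D3(BJ)/def2-SVP in the gas phase, and every other level is a single point on those structures.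

How high is the barrier on these structures? How far does that number differ from one level to another, and how far does the reaction energy differ?

Unless the sentence names something else, read every energy as electronic energy at B3LYP-D3(BJ)/def2-SVP in the gas phase and every barrier as measured from the separated molecules. The step has an 8.9 kcal/mol barrier above the separated molecules, in electronic energy at B3LYP-D3(BJ)/def2-SVP in the gas phase.

We take the single points in turn, beginning with the level that leaves out the dispersion term. It gives a 17.3 kcal/mol barrier above the separated molecules, in electronic energy at B3LYP/def2-SVP//B3LYP-D3(BJ)/def2-SVP in the gas phase. Next the dispersion term returns and the basis set changes. This single point brings an 8.1 kcal/mol barrier above the separated molecules, in electronic energy at B3LYP-D3(BJ)/6-31G(d)//B3LYP-D3(BJ)/def2-SVP in the gas phase. Another functional and another basis set come next, with a 15.0 kcal/mol barrier above the separated molecules, in electronic energy at M06-2X/def2-TZVP//B3LYP-D3(BJ)/def2-SVP in the gas phase. Two single points remain, with one functional and two basis sets. The first has a 7.2 kcal/mol barrier above the separated molecules, in electronic energy at PBE0-D3(BJ)/def2-SVP//B3LYP-D3(BJ)/def2-SVP in the gas phase. The second has an 11.4 kcal/mol barrier above the separated molecules, in electronic energy at PBE0-D3(BJ)/def2-TZVP//B3LYP-D3(BJ)/def2-SVP in the gas phase.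

Now the reaction energies, level by level in that order. The calculation starts from a reaction energy of -38.9 kcal/mol between the separate, relaxed molecules of the two sides, in electronic energy at B3LYP-D3(BJ)/def2-SVP in the gas phase. Next stands a reaction energy of -31.4 kcal/mol between the separate, relaxed molecules of the two sides, in electronic energy at B3LYP/def2-SVP//B3LYP-D3(BJ)/def2-SVP in the gas phase. The third entry is a reaction energy of -39.5 kcal/mol between the separate, relaxed molecules of the two sides, in electronic energy at B3LYP-D3(BJ)/6-31G(d)//B3LYP-D3(BJ)/def2-SVP in the gas phase. The fourth is a reaction energy of -39.9 kcal/mol between the separate, relaxed molecules of the two sides, in electronic energy at M06-2X/def2-TZVP//B3LYP-D3(BJ)/def2-SVP in the gas phase. Then comes a reaction energy of -47.2 kcal/mol between the separate, relaxed molecules of the two sides, in electronic energy at PBE0-D3(BJ)/def2-SVP//B3LYP-D3(BJ)/def2-SVP in the gas phase. The list closes with a reaction energy of -40.0 kcal/mol between the separate, relaxed molecules of the two sides, in electronic energy at PBE0-D3(BJ)/def2-TZVP//B3LYP-D3(BJ)/def2-SVP in the gas phase.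

We return to the barrier and set each single point against the level of the geometry, in the same order. For the dispersion term, at B3LYP-D3(BJ)/def2-SVP, in electronic energy, the D3(BJ) dispersion term lowers the barrier, counted from the separated molecules, by 8.4 kcal/mol. For the change of basis set, going from B3LYP-D3(BJ)/def2-SVP to B3LYP-D3(BJ)/6-31G(d)//B3LYP-D3(BJ)/def2-SVP, in electronic energy in the gas phase, moves the barrier, counted from the separated molecules, by 0.8 kcal/mol: the two values count as about the same. On to the next functional: going from B3LYP-D3(BJ)/def2-SVP to M06-2X/def2-TZVP//B3LYP-D3(BJ)/def2-SVP, in electronic energy in the gas phase, raises the barrier, counted from the separated molecules, by 6.1 kcal/mol. For the first of the remaining pair, going from B3LYP-D3(BJ)/def2-SVP to PBE0-D3(BJ)/def2-SVP//B3LYP-D3(BJ)/def2-SVP, in electronic energy in the gas phase, lowers the barrier, counted from the separated molecules, by 1.7 kcal/mol. And for the second, going from B3LYP-D3(BJ)/def2-SVP to PBE0-D3(BJ)/def2-TZVP//B3LYP-D3(BJ)/def2-SVP, in electronic energy in the gas phase, raises the barrier, counted from the separated molecules, by 2.5 kcal/mol.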